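The forecaster's first thought was that the acetyl group would slide across a short chain of atoms. I start where it started, with the drawing. The reactant is `C=[C:6]=[N:1][C:7](=O)[C:2](C)=O`. The product is `C=[C:6]([N:1]=[C:7]=O)[C:2](C)=O`. I read the bonds off the two structures. C2 is the carbonyl carbon of the acetyl group. In the reactant it is joined to C7. In the product it is joined to C6. C2-C7 breaks. C2-C6 forms. N1 sits between C6 and C7 throughout. C6-N1 drops to a single bond. N1-C7 rises to a double bond. Four reacting atoms, C2, C7, N1 and C6, close a ring of four at the saddle point.

Now the reasoning that came with the drawing alone. The forecaster pictured C2 bonded partly to both of its partners at the saddle point. It reasoned that a shift of a carbon group through four centres should be costly. The forecaster argued that the carbonyl group on C2 could take up electron density during the shift. It thought that C6 would be easy to add to, so the new bond should start while the old one was still largely in place. The forecaster concluded that the barrier should be eased by these two helps yet stay high. It expected the product to be the more stable side. The forecaster inferred that the saddle point should fall a little before the geometric midpoint. Both changing distances were expected to be stretched but within bonding reach. The forecaster judged that two distances so close to each other would make the transition state central.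

I go to the geometry before anything else. I take the new bond as my starting question. How far apart are the two carbons at the saddle point? The optimised structure has C2-C6 measuring 2.11 Å at the transition state. On that distance, the forecast of 2.05 Å for C2-C6 is 0.06 Å shorter than the calculated value and counts as a hit. For reference, the finished bond shows up as C2-C6 measuring 1.52 Å at the product end of the path.

Next the old bond. It starts out as C2-C7 measuring 1.56 Å at the reactant end of the path. At the top of the path I find C2-C7 measuring 1.95 Å at the transition state. The forecast of 1.90 Å for C2-C7 is 0.05 Å shorter than the calculated value and counts as a hit.

Is this a true saddle point, and what moves in it? The frequency analysis returns a single imaginary frequency of 921i cm-1. Within that mode, C2-C7 makes up 63% of the stretching of the two forming and breaking bonds in the imaginary mode.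

Now I want to know how much bonding is left and how much has arrived. One convention is needed: by bond order is meant the Wiberg bond order in the IAO basis, by charge the IAO charge, at B3LYP-D3(BJ)/def2-SVP. The two bonds to the acetyl carbon appear as C2-C6 with a bond order of 0.31 at the transition state and C2-C7 with a bond order of 0.40. The two bonds at nitrogen appear as N1-C7 with a bond order of 1.32 and C6-N1 with a bond order of 1.38. In terms of progress, C2-C6 stands at 30% of its change in bond order, and C2-C7 stands at 56% of its change in bond order. By this measure breaking runs ahead of forming at the saddle point, which goes against the guess that the new bond would start with the old one still largely in place. Averaged over the pair, the two forming and breaking bonds have made 43% of their change in bond order on average. As for the course of the path, the path has a single stage. Where the saddle point lies between the two ends: the blind forecast that the transition state would be central holds: the transition state is central.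

The energies remain. I fix the convention once: barriers are counted from the minimum at the reactant end of the path; unless something else is named they are given in electronic energy, in the gas phase, at ωB97M-V/def2-TZVP//B3LYP-D3(BJ)/def2-SVP. The two minima are linked by a -24.0 kcal/mol reaction energy in electronic energy between the minima at the two ends of the path at ωB97M-V/def2-TZVP//B3LYP-D3(BJ)/def2-SVP in the gas phase. Then the climb. How high is it? The calculation finds a barrier of 67.8 kcal/mol in electronic energy above the minimum at the reactant end of the path at ωB97M-V/def2-TZVP//B3LYP-D3(BJ)/def2-SVP in the gas phase. Set against this number, the blind forecast of 29.0 kcal/mol for the barrier in electronic energy above the minimum at the reactant end of the path at ωB97M-V/def2-TZVP//B3LYP-D3(BJ)/def2-SVP in the gas phase lies 38.8 kcal/mol under the calculated value.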